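A: The drawn structures are these: `c1ccc2C[C@@H]([C@@H](c2c1)n1c2c(nn1)c(ncn2)O)[OH:8].c1[n+:10]([C:4](=O)C)ccn1C.C[C:1](=[O:2])[O-:7]>>c1c2c([C@@H](n3nnc4c(O)ncnc43)[C@@H]([O:8][C:4](=O)C)C2)ccc1.C[C:1]([OH:7])=[O:2].[n:10]1cn(cc1)C`

B: What is bonded to what on the left?

A: The substrate has a five-membered carbon ring fused to a benzene ring. One carbon of that ring carries the hydroxyl oxygen O8 with H8. The neighbouring ring carbon carries a nitrogen of a fused bicyclic ring system, which bears a second hydroxyl group. The acetyl methylimidazolium has the acetyl carbon C4 on the ring nitrogen N10, and N10 bears the positive charge as drawn. The acetate has C1 with O2 and the negatively charged O7. Comparing both sides, O8-C4 forms, H8-O7 forms, C4-N10 breaks and O8-H8 breaks.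

B: What kind of step is that?

A: In kind, the step is an acyl transfer from an acyl imidazolium ion to an alcohol, with a carboxylate taking the proton.

B: What would somebody expect who sees only these structures?

A: The forecaster was given the structures, the bonds that change, the method and what was asked, and no number. It reasoned that the acetyl group on the positively charged ring should be very reactive. It expected the alcohol oxygen to be a modest nucleophile until acetate pulled on its proton.

B: And the barrier?

A: The forecaster pictured a tight ion pair in the gas phase. It thought that neutralising the charge would drive the step. It thought that part of the electrostatic stabilisation would be lost as well. It expected some reorganisation to be needed to bring O8 to C4 while acetate kept hold of H8. From these points it guessed a value for the barrier.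

B: And the transition state?

A: The forecaster expected a step that released energy, with a very reactive electrophile. It reasoned that the transition state should be fairly early in heavy-atom terms, so O8-C4 should be well longer than a formed single bond. It argued that alkoxide character would enable the attack, so the proton should be substantially advanced toward O7.

B: How high does the calculation put the step?

A: Both energies and geometries were taken from a neural network potential, OrbMol v2. The potential approximates ωB97M-V/def2-TZVPD. A small network trained on related steps at the potential's target DFT level corrected each electronic energy. The zero is the minimum at the start of the path, with gas-phase electronic energy; at the start of the path the molecules lie together as a single complex. This step has an activation barrier of 17.9 kcal/mol. The blind guess of 12.0 kcal/mol for the barrier was 5.9 kcal/mol too low. A single arrangement and conformer of the partners was followed, and a lower one may exist.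

B: Now the new carbon-oxygen bond. Where does it stand?

A: The optimised structures place O8-C4 at 1.38 Å at the product end beside O8-C4 measuring 1.76 Å at the saddle point. The guess of 1.75 Å for O8-C4 was 0.01 Å too short.

B: And the bond to the ring nitrogen?

A: Here the computed structures show C4-N10 measuring 1.45 Å at the reactant end of the path and C4-N10 at 1.54 Å in the transition state.

B: How far have the bonds to carbon changed at the saddle point?

A: Bond orders are Wiberg's, computed with GFN2-xTB. The two bonds at C4 show an O8-C4 bond order of 0.50 at the saddle and a C4-N10 bond order of 0.78. The acetate part of the same structure shows a C1-O7 bond order of 1.16 and a C1-O2 bond order of 1.75.

B: Now the proton. Where does H8 sit?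

A: Its two bonds carry an H8-O7 bond order of 0.73 and an O8-H8 bond order of 0.12. The O7 side shows an H8-O7 distance of 0.98 Å in the path's last minimum and H8-O7 at 1.02 Å at the transition state. The O8 side shows O8-H8 at 1.02 Å at the reactant end of the path and O8-H8 at 1.55 Å at the saddle. The guess of 1.15 Å for O8-H8 ended up 0.40 Å too short. Zero-point energy is left out of the electronic energies, while a hydrogen moves in this step. At the end of this path the imidazole has left the carbon; a shallow tetrahedral adduct on the way is not ruled out at the reference level.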